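`CC[C@:9]1(c2ccc(Br)cc2)[CH2:8][C:5](=O)[O:6]1`

An ethyl group and a para-bromophenyl group sit on C9 and two hydrogens on C8 in the reaction as drawn, `CC[C@:9]1(c2ccc(Br)cc2)[CH2:8][C:5](=O)[O:6]1>>CC[C:9](c1ccc(Br)cc1)=[O:6].O=[C:5]=[CH2:8]`. As drawn, from left to right, this step is a [2+2] cycloreversion of a beta-lactone to a ketene and a carbonyl compound. The reactant, `CC[C@:9]1(c2ccc(Br)cc2)[CH2:8][C:5](=O)[O:6]1`, is built on a four-membered ring of one oxygen and three carbons. O6 joins C9 to C5, and C8 bridges C5 and C9. C5 carries a carbonyl oxygen outside the ring, which makes it the ester carbon and O6 the ester oxygen of the lactone. C9 is drawn with a defined configuration, and its four substituents are all different. The product side holds two separate molecules. The ketone `CC[C:9](=[O:6])c1ccc(Br)cc1` has C9 as its carbonyl carbon and O6 as its carbonyl oxygen, with the ethyl and para-bromophenyl groups as its two substituents. The ketene `[CH2:8]=[C:5]=O` is the two-carbon part of the ring: C8 is its methylene end, and C5 is its central carbon, doubly bonded to C8 and to the former carbonyl oxygen. Two ring bonds are gone: C8-C9 breaks, and O6-C5 breaks. No pair of atoms that stands apart in the reactant is bonded in the products. C8-C5 rises to a double bond, and C9-O6 rises to a double bond. The stereocentre at C9 is gone in the ketone, whose carbonyl carbon carries three substituents. The geometries come from B3LYP-D3(BJ)/def2-SVP and stay the same at both levels; a reaction energy is the difference between the separate, relaxed molecules of the two sides; the energies are electronic, in the gas phase. At B3LYP/def2-SVP this step's reaction energy is 19.4 kcal/mol; at B3LYP-D3(BJ)/def2-SVP it is 25.6 kcal/mol; that is a shift of +6.2 kcal/mol. For this class (167 counted steps), shifts run from +3.8 kcal/mol to +6.6 kcal/mol in eight cases of ten, with a median of +5.4 kcal/mol; among those counted, this step lies inside that span. For a further step of this class, the reaction energy at B3LYP-D3(BJ)/def2-SVP is estimated as the one at B3LYP/def2-SVP plus 5.4 kcal/mol, with a margin of 1.6 kcal/mol, as far as that span reaches from the median; the margin tells how well the one level can stand in for the other in this class, not how accurate either is. For this step the rule yields 19.4 kcal/mol plus 5.4 kcal/mol, that is 24.8 kcal/mol; the value computed at B3LYP-D3(BJ)/def2-SVP is 25.6 kcal/mol; the two values lie 0.8 kcal/mol apart, inside the margin.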